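`FC(F)(F)c1ccc(/[CH:7]=[CH:8]/[CH2:2][SiH3:3])cc1`

Both reactions are the same shift. A silyl group sits on the end carbon C2 of a three-carbon chain and moves across to the other end, C7, with C8 in the middle. Here it is, drawn for one of the pair: `FC(F)(F)c1ccc(/[CH:7]=[CH:8]/[CH2:2][SiH3:3])cc1>>FC(F)(F)c1ccc([C@@H:7]([CH:8]=[CH2:2])[SiH3:3])cc1`. Si3-C7 forms and Si3-C2 breaks. C2-C8 rises to a double bond and C8-C7 drops to a single bond.

What differs is the group on C7: a 4-(trifluoromethyl)phenyl group in one reaction, a methyl group in the other, `C/[CH:7]=[CH:8]/[CH2:2][SiH3:3]`. C7 is the carbon that takes up the silyl group. The swapped group sits directly on a reacting atom.

A chemist holding both compounds has a few plain questions. How high is the barrier in each? What do the two bonds to silicon look like at each transition state? And where does each reaction end?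

For what comes next, unless something else is named, an energy here is an electronic energy at ωB97M-V/def2-TZVP on geometries from B3LYP-D3(BJ)/def2-SVP in the gas phase, and a barrier is counted from the reactant at its lowest located minimum. In the calculation, going from the 4-(trifluoromethyl)phenyl member to the methyl member raises the barrier in electronic energy above the reactant at its lowest located minimum at ωB97M-V/def2-TZVP//B3LYP-D3(BJ)/def2-SVP in the gas phase by 2.0 kcal/mol, from 46.8 kcal/mol to 48.8 kcal/mol.

Now the transition states. The bond to ask about next is Si3-C7, at the carbon with the swapped group. How long is it in each? Si3-C7 at the transition state of the 4-(trifluoromethyl)phenyl member, 2.35 Å, is longer than that bond at the transition state of the methyl member, 2.30 Å. And the bond that breaks, Si3-C2? Si3-C2 at the transition state of the methyl member, 2.32 Å, is shorter than that bond at the transition state of the 4-(trifluoromethyl)phenyl member, 2.43 Å. Within each transition state, Si3-C7 at the transition state of the 4-(trifluoromethyl)phenyl member, 2.35 Å, is shorter than Si3-C2, 2.43 Å, and Si3-C7 at the transition state of the methyl member, 2.30 Å, and Si3-C2, 2.32 Å, are about the same.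

Lengths are one measure, and bond orders are another. To follow how far the bonds have come, note that the bond orders are of Wiberg's kind, in the IAO basis, at B3LYP-D3(BJ)/def2-SVP. At the transition state of the 4-(trifluoromethyl)phenyl member, Si3-C2 is further along than Si3-C7, and at the transition state of the methyl member, Si3-C7 is less advanced than Si3-C2. Taking the two bonds as a pair, the mean share of their change in bond order that the two forming and breaking bonds have made at the transition state of the 4-(trifluoromethyl)phenyl member, 53%, and that at the transition state of the methyl member, 51%, are about the same. How evenly do they change? The synchronicity at the transition state of the 4-(trifluoromethyl)phenyl member, 0.49, is smaller than that at the transition state of the methyl member, 0.56, and the transition state is central in both members.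

Where does each reaction end? On the computed energies, the reaction energy in electronic energy between the separate, relaxed molecules of the two sides at ωB97M-V/def2-TZVP//B3LYP-D3(BJ)/def2-SVP in the gas phase for the methyl member, 3.0 kcal/mol, is lower than that for the 4-(trifluoromethyl)phenyl member, 4.5 kcal/mol.

For a second look at the two barriers, the barrier in electronic energy above the reactant at its lowest located minimum at B3LYP-D3(BJ)/def2-SVP in the gas phase for the 4-(trifluoromethyl)phenyl member, 47.5 kcal/mol, is lower than that for the methyl member, 51.0 kcal/mol.

Does the barrier go with a bond length at the transition state in this pair?

In this pair the lower barrier in electronic energy above the reactant at its lowest located minimum at ωB97M-V/def2-TZVP//B3LYP-D3(BJ)/def2-SVP in the gas phase goes with the longer Si3-C2 distance at the transition state.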